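Here is the drawing: `c1c(ccc(N[C:5]([c:1]2[c:10](CCC)o[n:3][c:8]2-[c:7]2[c:4](ccc[c:11]2[Cl:9])[Cl:2])=[O:6])c1)N(CC)CC`. Begin at the diethylamino end, where that group sits on a benzene ring and the amide nitrogen sits opposite it on the same ring. That nitrogen is bonded to the carbonyl carbon C5, which carries O6 and joins C1 of an isoxazole, a five-membered ring holding an oxygen and N3 side by side. C10 of that ring carries a propyl chain. Step from C1 to C8, and then out along C7-C8 to a benzene ring with chlorines on C4 and C11. You asked what it takes to swing that dichlorophenyl ring about C7-C8, and that bond is the moving part. The step is a biaryl-type turn through the plane. Of the four atoms beside the axis, C1 bears an acyl carbon, N3 is bare, C4 bears a chlorine and C11 bears a chlorine. Going through the plane brings C4 past N3 and C11 past C1. Behind energies and structures stands OrbMol v2, which is a neural network potential.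

A forecaster looked at this drawing and reasoned from the contacts alone. It judged the chlorine on C4 facing N3 a mild affair, some electrostatic repulsion between lone pairs and little true steric strain, and took the chlorine on C11 against the amide carbon C5 as the serious clash. Before the turn, it pictured the dichlorophenyl ring standing almost perpendicular to the five-membered ring, with conjugation across C7-C8 too weak to compete with the chlorines and a small tilt letting the amide settle, its hydrogen or O6 leaning towards the ring face. On the way to the saddle point, it reasoned, the amide could rotate out of the isoxazole plane, giving up its conjugation with that ring to ease the contact. It added that the outward splay of exterior angles in a five-membered ring opened the gap beyond that of a true biphenyl, and that C7-C8 would stretch while ring bonds bent in the plane. Even so, it held the chlorine against carbon contact to be severe, with the chlorine facing N3 adding a further cost. It settled on a substantial barrier, somewhat below that of a comparable biaryl of six-membered rings.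

Now the calculated path, taken in order. At the saddle point the twist of one ring against the other comes to 2°; it is about 85° before the turn and about 75° after the turn. For the twist at the start the forecast came to 75°, about 10° too narrow. Before the turn C7-C8 is 1.48 Å, at the saddle point 1.50 Å, after the turn 1.48 Å. At the saddle point the torsion C4-C7-C8-C1 comes to -178°. On the edge where C4 faces N3, the closest contact at the saddle point is Cl2···N3 at 2.74 Å. Where C11 passes C1, the nearest approach is Cl9···C5 at 2.78 Å. A turn about C1-C5 comes with the motion. The potential was trained to match ωB97M-V with def2-TZVPD. Then come the energies. Counting starts at the starting form, with gas-phase electronic energy. Answering your question, the swing meets a 21.0 kcal/mol barrier. The barrier comes from a single initial conformer. On the barrier the forecaster gave 19.0 kcal/mol, which is 2.0 kcal/mol too low. The second minimum sits 3.7 kcal/mol above the first, leaving a barrier of 17.3 kcal/mol for the way back. A turn in the opposite sense is equivalent in the drawing, as one ring is symmetric about the axis, and was not computed.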